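The 4-methylphenyl member: `Cc1ccc([C:6](=[O:2])[SiH3:7])cc1>>Cc1ccc([C:6][O:2][SiH3:7])cc1`. The oxazol-2-yl member: `c1coc([C:6](=[O:2])[SiH3:7])n1>>c1coc([C:6][O:2][SiH3:7])n1`. The pair shown is made of two reactions of a single class: each time, from left to right as drawn, a 1,2-shift of silicon from carbon to oxygen in an acylsilane.

Note to self, start with the common core. In the 4-methylphenyl member and the oxazol-2-yl member alike, the reacting atoms are C6, O2 and Si7, and Si7 carries three hydrogens on each side of the arrow. Left-hand side: an acylsilane, with C6 double-bonded to O2 and single-bonded to Si7 and to one ring carbon of the group. Right-hand side: O2 stands between C6 and Si7, and C6 is drawn with two neighbours, O2 and that ring carbon, and no hydrogen. Bond changes for the pair: Si7-O2 is the new bond, Si7-C6 breaks, and C6-O2 drops to a single bond. The group that differs stands directly on C6, an atom whose bonds change, on both sides of the arrow. In the 4-methylphenyl member it is a six-membered carbon ring with a methyl group para to the attachment point. In the oxazol-2-yl member it is a five-membered ring of three carbons, one oxygen and one nitrogen, joined to C6 through the ring carbon between the oxygen and the nitrogen. On the left-hand side O2 and Si7 are both bonded to the atom bearing the group; on the right-hand side O2 is, and Si7 is one atom beyond it.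

The reaction energies compared are electronic ones, for the gas phase; reactants and products keep the structures optimised at B3LYP-D3(BJ)/def2-SVP, at whichever level their energy is computed; lower means further towards the negative; at 1.0 kcal/mol or less apart, two reaction energies are too close to call; right-hand side less left-hand side, taken between the reactant and the product, each at its lowest located minimum: that is either member's reaction energy. For the reaction energy at M06-2X/def2-TZVP the calculation returns 25.4 kcal/mol for the 4-methylphenyl member and 27.8 kcal/mol for the oxazol-2-yl member: the 4-methylphenyl member is lower in reaction energy by 2.4 kcal/mol. The 4-methylphenyl member has a reaction energy of 26.0 kcal/mol at ωB97M-V/def2-TZVP, the oxazol-2-yl member one of 28.7 kcal/mol, so that the 4-methylphenyl member lies 2.7 kcal/mol lower. On paper, the oxazol-2-yl member's reaction forwards and the 4-methylphenyl member's backwards add up to an exchange, whose energy is the oxazol-2-yl member's reaction energy less the 4-methylphenyl member's. As the level changes, the 4-methylphenyl member's reaction energy shifts by +0.6 kcal/mol, the oxazol-2-yl member's by +0.9 kcal/mol; the difference was +2.4 kcal/mol and becomes +2.7 kcal/mol: a change of 0.3 kcal/mol. In this class, where 98 pairs of 80 reactions are counted, this change of level shifts a reaction energy by 0.6 kcal/mol and the difference within a pair by 0.1 kcal/mol, median sizes; in eight pairs out of ten the difference changes by at most 0.2 kcal/mol; of 47 pairs with a lower member at M06-2X/def2-TZVP, that member is still the lower at ωB97M-V/def2-TZVP in 45, the other one in none, and the call is too close in 2; this pair is one of the pairs counted for the class. If a further pair from the class is to be judged, carry the difference at M06-2X/def2-TZVP over unchanged; eight times out of ten the difference at ωB97M-V/def2-TZVP lies within 0.2 kcal/mol of that; in 45 of the 47 ranked pairs the lower member stays the same; one reaction energy alone shifts by 0.6 kcal/mol in the median, at least double the 0.1 kcal/mol of a difference; whether either level is right in itself, these counts do not say. The rule, applied to this pair, misses by 0.3 kcal/mol, outside the 0.2 kcal/mol allowed; the 4-methylphenyl member stays the lower member, at M06-2X/def2-TZVP and at ωB97M-V/def2-TZVP.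

How often such an estimate holds was counted on some computed cases of the class; for further cases it may hold less often.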